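`CCC(=O)c1cc[n:7][c:3]([N:4]=[N+:8]=[N-:2])c1`

A: On C3 of the pyridine ring sits an azide group, bound through N4, and right beside C3 stands the ring nitrogen N7. The other ring neighbour of C3 is an unsubstituted carbon, and the next carbon along carries the propanoyl group, para to N7.

B: Write the step out for me.

A: As drawn, the step is `CCC(=O)c1cc[n:7][c:3]([N:4]=[N+:8]=[N-:2])c1>>CCC(=O)c1cc[n:7]2[c:3](c1)[n:4][n:8][n:2]2`.

B: Which nitrogen of the azide group is which?

A: N4 is the inner nitrogen, joined to C3. N8 is the central one, with the formal plus charge. N2 is the terminal one, with the formal minus charge.

B: And what has to happen to these atoms on the way to the right-hand side?

A: The terminal nitrogen N2 bonds to the ring nitrogen N7. N7-N2 is the one bond that forms, and no bond breaks as drawn, so reactant and product are isomers.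

B: What ring does that give the product?

A: A five-membered ring of four nitrogens and one carbon, fused to the six-membered ring. The two rings share N7 and C3.

B: What becomes of C3-N4?

A: C3-N4 is drawn single in the reactant and gains double-bond character in the product. The formal charges on N8 and N2 are gone on the right-hand side, and the propanoyl group stands unchanged on both sides of the arrow.

B: How high is the barrier to this ring closure?

A: No structure was relaxed in a solvent: each number there rests on single points at the gas-phase geometries and is set against the gas phase; energies are electronic, at B3LYP-D3(BJ)/def2-SVP, the barrier counted from the minimum at the reactant end of the path; 0.5 kcal/mol or less counts as about the same. The calculation finds for this ring closure a barrier of 20.6 kcal/mol in the gas phase.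

B: The conductor-like model lowers the barrier by 1.1 kcal/mol in acetonitrile and lowers it by 0.6 kcal/mol in toluene.

A: The nitrogen N2 is the end of the azide chain that comes to rest on N7.

B: SMD lowers the barrier by 2.0 kcal/mol in acetonitrile and lowers it by 1.3 kcal/mol in toluene.

A: The nitrogen N4 stays on C3 on both sides of the arrow.

B: The two continuum models part most for acetonitrile: SMD gives a barrier 0.9 kcal/mol lower than the conductor-like model.

A: The nitrogen N8 stands between N4 and N2 in both structures.

B: The charges are IAO charges.

A: The labelled atoms are the ring nitrogen N7, the ring carbon C3 and the azide nitrogens N4, N8 and N2; N7-N2 forms, while C3-N4 and N8-N2 change in bond order.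

B: At the transition state the labelled atoms bear 0.36 e less charge, signs aside, than at the reactant end of the path. Take 100 steps computed alike whose labelled atoms bear over 0.10 e less charge, signs aside, at the transition state: acetonitrile in the conductor-like model lowers the barrier in 31 of them, leaves it about the same in 36 and raises it in 33; this step is among the 31 with the lower barrier; in SMD acetonitrile lowers this step's barrier.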